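`COC(OC)/[C:1](=[N:8]\C)[O:3][c:2]1ccccc1>>COC(OC)[C:1]([N:8](C)[c:2]1ccccc1)=[O:3]`

`C/[N:8]=[C:1](\c1ccc(C#N)cc1)[O:3][c:2]1ccccc1>>C[N:8]([C:1](c1ccc(C#N)cc1)=[O:3])[c:2]1ccccc1`

The two reactions shown share their class: either one, taken from left to right as drawn, is a Chapman rearrangement.

The single change between the two structures is the group on C1: a dimethoxymethyl group in the dimethoxymethyl member, a 4-cyanophenyl group in the 4-cyanophenyl member. Each reaction has one molecule on the left-hand side and one on the right-hand side. On the left-hand side, C1 is double-bonded to N8 and single-bonded to O3; N8 bears a methyl group, and O3 bears a phenyl ring through C2. On the right-hand side, C1 is double-bonded to O3 and single-bonded to N8, and N8 bears the methyl group and the phenyl ring, the ring attached through C2.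

For both members, C2-N8 forms and C2-O3 breaks. O3-C1 rises to a double bond, and C1-N8 drops to a single bond.

The changed group stands on C1 on both sides, an atom whose bonds to O3 and N8 change. C2 is one atom beyond O3 on the left-hand side and one atom beyond N8 on the right-hand side. In the dimethoxymethyl member, the carbon attached to C1 bears two methoxy groups and a hydrogen. In the 4-cyanophenyl member, a ring carbon is attached to C1, and the cyano group stands at the opposite end of that ring.

Lower means more negative or less positive, and a lower member is named only where the two differ by more than 1.0 kcal/mol; the four numbers rest on the structures optimised at B3LYP-D3(BJ)/def2-SVP, on which the harmonic frequencies are computed at the same level; either member's reaction energy is a difference between the reactant and the product, each at its lowest located minimum: right-hand side less left-hand side; neither the level nor the medium changes: each number is a reaction energy at B3LYP-D3(BJ)/def2-SVP in the gas phase; the zero-point-corrected energy of a molecule is its electronic energy together with what its harmonic vibrations hold at absolute zero.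

The dimethoxymethyl member has a reaction energy of -21.5 kcal/mol in electronic energy, the 4-cyanophenyl member one of -22.6 kcal/mol; the 4-cyanophenyl member's reaction energy is the lower of the two, by 1.1 kcal/mol.

In the zero-point-corrected energy, -20.9 kcal/mol is computed as the reaction energy of the dimethoxymethyl member, -22.0 kcal/mol as that of the 4-cyanophenyl member, so that the 4-cyanophenyl member lies 1.1 kcal/mol lower.

On paper, the 4-cyanophenyl member's reaction forwards and the dimethoxymethyl member's backwards add up to an exchange, whose energy is the 4-cyanophenyl member's reaction energy less the dimethoxymethyl member's.

From electronic energy to the zero-point-corrected energy, +0.6 kcal/mol is the shift of the dimethoxymethyl member's reaction energy and +0.6 kcal/mol that of the 4-cyanophenyl member's: the difference stays at -1.1 kcal/mol, the same to the tenth.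

For this class the count runs over 178 pairs, which draw on 132 reactions: the median shift of a reaction energy is 0.6 kcal/mol in size, the median change of a difference 0.1 kcal/mol; eight in ten differences change by 0.2 kcal/mol or less; 67 pairs can be ranked in electronic energy, and in the zero-point-corrected energy the ranking is unchanged in 63, reversed in none and lost, as too close, in 4; that count includes this pair.

For one more pair from the class, take the difference as it stands in electronic energy and use that value in the zero-point-corrected energy: eight pairs out of ten stay within 0.2 kcal/mol; the lower member stays the lower in 63 of 67 pairs that can be ranked; one reaction energy alone shifts by 0.6 kcal/mol in the median, at least double the 0.1 kcal/mol of a difference; the 0.2 kcal/mol reflects how the differences scatter, not how accurate the harmonic treatment is.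

The rule holds exactly here: the difference is the same to the tenth at both settings; in electronic energy as in the zero-point-corrected energy, the lower reaction energy belongs to the 4-cyanophenyl member.

How often such an estimate holds was counted on some computed cases of the class; for further cases it may hold less often.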